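Start with the bonds: what has to be made and what has to be broken in `CCOC(=O)[C:1](=[CH2:6])[C:2](C(=O)OC)=[N+:7]=[N-:4]>>CCOC(=O)[C:1]1=[C:2](C(=O)OC)[N:7]=[N:4][CH2:6]1`? The step drawn here, read from left to right, is a 1,5-electrocyclisation of a vinyldiazo compound to a 3H-pyrazole. Look at the reactant. You have a chain of five atoms, C6, C1, C2, N7 and N4, with a methylene end at C6 and a terminal nitrogen at N4. C6 is doubly bonded to C1. C1 carries the ethyl ester group and C2 carries the methyl ester group. C2 is also joined to the diazo unit, where N7 bears a formal plus charge and N4 a formal minus charge. What must be made? One new bond, C6-N4, joins the two ends of that chain, and no bond breaks as drawn. What else changes in the drawing? C6-C1 and C2-N7 each drop to a single bond, and C1-C2 rises to a double bond. And the product? It holds a new five-membered ring, and the formal charges on N7 and N4 are gone. C6 now bears its two hydrogens, N4 and C1.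

Both barriers are electronic energies in the gas phase, counted from the reactant at its lowest located minimum, on geometries from B3LYP-D3(BJ)/def2-SVP. This step's barrier reads 31.2 kcal/mol at B3LYP-D3(BJ)/def2-SVP and 29.9 kcal/mol at B3LYP-D3(BJ)/def2-TZVP, a move by -1.3 kcal/mol. Over 65 steps of the class, computed alike, that change has a median of +0.1 kcal/mol; its middle eight tenths run from -0.6 kcal/mol to +0.3 kcal/mol: this step lies under the lower end of that span. In the median the class hardly moves, by +0.1 kcal/mol: what matters is the allowance; what carries over to a next step computed alike is the barrier at B3LYP-D3(BJ)/def2-SVP plus the class's median, with an allowance of 0.7 kcal/mol, as an estimate of the barrier at B3LYP-D3(BJ)/def2-TZVP: eight of ten or more of the counted steps lay inside. On this step itself the barrier at B3LYP-D3(BJ)/def2-SVP lies 1.3 kcal/mol from the one at B3LYP-D3(BJ)/def2-TZVP; the median added brings it to 31.3 kcal/mol, 1.4 kcal/mol away: outside the allowance; on this step the median added makes the miss larger, not smaller. This step belongs to the 65 steps counted.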